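Look at the groups in `C[C:1]1(C)[S:5][CH:9]=[CH:8][CH:7]=[C:4]1c1ccc(Cl)cc1>>C[C:1](C)=[C:4](c1ccc(Cl)cc1)/[CH:7]=[CH:8]\[CH:9]=[S:5]`: two methyl groups sit on C1, and a para-chlorophenyl group sits next door on C4. As drawn, from left to right, this step is a six-electron ring opening of a 2H-thiopyran, in which the bond from sulfur to the saturated ring carbon breaks, to an open-chain thiocarbonyl compound with a cis middle double bond.

What do you have on the left? The molecule `C[C:1]1(C)[S:5][CH:9]=[CH:8][CH:7]=[C:4]1c1ccc(Cl)cc1` holds a six-membered ring of one sulfur atom and five carbon atoms. C1 carries no hydrogen there: its four bonds go to the two methyl carbons, to C4 and to S5. And on the right? The molecule `C[C:1](C)=[C:4](/[CH:7]=[CH:8]\[CH:9]=[S:5])c1ccc(Cl)cc1` has a backbone that runs from C1 through C4, C7, C8 and C9 to S5.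

Which bond is gone? S5-C1 breaks, and sulfur keeps one partner, C9. Which connections are new? The drawing shows no pair of atoms joined on the right that stood apart on the left. What you find instead is a new placing of the double bonds along the backbone. C1-C4 rises to a double bond. C4-C7 drops to a single bond. C7-C8 rises to a double bond, and this is the cis one in the middle of the chain. C8-C9 drops to a single bond. S5-C9 rises to a double bond. What sits at the ends of the chain on the right? At one end, C1 bears its two methyl groups; at the other, C9 bears one hydrogen and is doubly bonded to sulfur.

All energies are electronic energies in the gas phase; by reaction energy is meant the difference between the reactant and the product, each at its lowest located minimum; one set of geometries, optimised at B3LYP-D3(BJ)/def2-SVP, serves both levels. This step's reaction energy reads 12.6 kcal/mol at B3LYP/def2-SVP and 15.7 kcal/mol at B3LYP-D3(BJ)/def2-SVP; that is a shift of +3.1 kcal/mol. Over 290 counted steps of this class, the shift has its median at +2.7 kcal/mol; +1.4 kcal/mol to +4.0 kcal/mol holds eight of ten; among those counted, this step lies inside that span. For a further step of this class, the reaction energy at B3LYP-D3(BJ)/def2-SVP is estimated as the one at B3LYP/def2-SVP plus 2.7 kcal/mol, allowing 1.3 kcal/mol, as far as that span reaches from the median; it is the shift's spread that the margin measures: how near either level comes to the true value is another matter. For this step the rule yields 12.6 kcal/mol plus 2.7 kcal/mol, that is 15.3 kcal/mol; at B3LYP-D3(BJ)/def2-SVP the calculation gives 15.7 kcal/mol, 0.4 kcal/mol away, inside the margin.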